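Which groups sit on the reacting atoms? The step is drawn as `Fc1cccc([C:8]#[N+:6][N-:9][C:4](c2ccccc2)=[O:7])c1>>Fc1cccc(-[c:8]2[o:7][c:4](-c3ccccc3)[n:9][n:6]2)c1`. C8 carries a phenyl ring with a fluorine atom meta to the point of attachment. O7 is the oxygen of a benzoyl group, bonded to C4, and that same carbon carries an unsubstituted phenyl ring.

The step drawn here, read from left to right, is a ring closure of an N-acyl nitrile imine to a 1,3,4-oxadiazole.

What is the molecule on the left? It is `[O:7]=[C:4]([N-:9][N+:6]#[C:8]c1cccc(F)c1)c1ccccc1`, an open chain that runs from C8 through N6 and N9 to C4. C8 and N6 are joined by a triple bond. N6 bears a formal positive charge and N9 a formal negative charge, which leaves the molecule neutral overall. C4 and O7 are joined by a double bond, and N9 is bonded directly to C4.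

What is the molecule on the right? It is `Fc1cccc(-[c:8]2[n:6][n:9][c:4](-c3ccccc3)[o:7]2)c1`, a five-membered ring made of O7, C8, N6, N9 and C4. Both formal charges are gone. O7 now stands between the two ring carbons, and each of those carbons keeps its own aryl ring as a substituent.

Which bond is new on the product side? C8-O7 forms, and this one bond closes the ring.

Which bonds are gone? The drawing separates no pair of labelled atoms, and the changes lie in the bond orders. Written with localised bonds, the ring has two double bonds. C8-N6 drops from a triple to a double bond, N9-C4 rises to a double bond, and C4-O7 drops to a single bond.

A reaction energy is the difference between the reactant and the product, each at its lowest located minimum; electronic energies in the gas phase are used throughout; both levels are run on one set of geometries, from B3LYP-D3(BJ)/def2-SVP. The reaction energy of this step is -38.3 kcal/mol at M06-2X/def2-TZVP, -41.6 kcal/mol at ωB97M-V/def2-TZVP; the shift is -3.3 kcal/mol. Among the 134 steps counted for this class, the median shift is -3.3 kcal/mol, with eight of ten between -3.6 kcal/mol and -3.1 kcal/mol; this step, one of those counted, lies inside that span. For a further step of this class, take 3.3 kcal/mol off its reaction energy at M06-2X/def2-TZVP to estimate the one at ωB97M-V/def2-TZVP, allowing 0.3 kcal/mol, that span's farthest reach from its median; such a margin covers the move from one level to the other and says nothing of the error left at the second. Worked on this step, -38.3 kcal/mol less 3.3 kcal/mol makes -41.6 kcal/mol: the value at ωB97M-V/def2-TZVP, to the tenth.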